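In the reaction as drawn, `C=[CH:5]C.[H]/N=[CH:4]\[NH:7]N>>C=[C:5](C)[NH:7]N.N=[CH2:4]`, H5-C4 and C5-N7 have to form, and C5-H5 and N7-C4 have to break. A carbon-hydrogen bond forms, a carbon-nitrogen bond forms, a carbon-hydrogen bond breaks and a carbon-nitrogen bond breaks: this pattern the step shares with the other members of its class, steps that start from two molecules, all from a public data set, all recomputed alike. For the class it counts which bonds change and which of them share an atom, nothing else in the molecules; no member has more than 9 non-hydrogen atoms. One partner is propene, `C=[CH:5]C`. Its C5 is the inner carbon of the double bond: it carries the methylene end, the methyl group and a single hydrogen, H5. The other partner, `[H]/N=[CH:4]\[NH:7]N`, is an open chain of four non-hydrogen atoms. At one end stands an imine nitrogen with one hydrogen, double-bonded to C4. C4 carries one hydrogen of its own and a single bond to N7. N7 carries one hydrogen and a terminal amino group. Both molecules are neutral as drawn, with no formal charge on any atom. At the saddle point C5, H5, C4 and N7 make up a ring of four atoms. C5 then bears N7 where it bore H5, which gives `C=[C:5](C)[NH:7]N`. C4 bears the former H5 where it bore N7, which gives methanimine, `C=N`. The geometries come from B3LYP-D3(BJ)/def2-SVP; the barriers, electronic energies in the gas phase, count from the separated molecules. This step's barrier reads 90.7 kcal/mol at B3LYP/def2-SVP and 83.8 kcal/mol at B3LYP-D3(BJ)/def2-SVP, a move by -6.9 kcal/mol. Over 60 steps of the class, computed alike, that change has a median of -6.4 kcal/mol; its middle eight tenths run from -8.8 kcal/mol to -4.9 kcal/mol: this step lies inside that span. To estimate the barrier at B3LYP-D3(BJ)/def2-SVP of a next step computed alike, take its barrier at B3LYP/def2-SVP, add the median of the class and keep 2.4 kcal/mol as allowance; eight of ten or more of the counted steps lay inside. This step's own barriers, 90.7 kcal/mol at B3LYP/def2-SVP and 83.8 kcal/mol at B3LYP-D3(BJ)/def2-SVP, differ by 6.9 kcal/mol; adding the median gives 84.3 kcal/mol and leaves 0.5 kcal/mol: within the allowance. This step is one of the 60 steps counted.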